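Start with what hangs on the ring of `CO[C@@H:4]1[CH:1]=[C:9](CC#N)[C:8]1=O`, a ring of four carbons. C4 carries a methoxy group and one hydrogen, C9 carries a cyanomethyl group, C8 is the ketone carbon, and C1 is the ring carbon double-bonded to C9. The reaction as drawn is `CO[C@@H:4]1[CH:1]=[C:9](CC#N)[C:8]1=O>>CO/[CH:4]=[CH:1]\[C:9](CC#N)=[C:8]=O`. The step drawn here, read from left to right, is an electrocyclic ring opening of a cyclobutenone to a vinylketene. C8-C4 breaks. C8-C9 rises to a double bond, C1-C4 rises to a double bond, and C9-C1 drops to a single bond. In the product the methoxy group sits cis to C9 across the C1-C4 double bond.

The forecaster reasoned that C4 turns its methoxy group inward during the opening. The forecaster judged this sense of turning to be electronically disfavoured for a donor. The barrier should therefore sit noticeably above that of an outward-turning methoxy group. The forecaster thought the cyanomethyl group on C9 would have little effect on the barrier. The forecaster reasoned that a ring carbon-carbon bond and an enone are traded for a ketene and an enol ether diene. It expected a mildly uphill step in electronic energy.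

How high is the climb, then? The level is ωB97M-V/def2-TZVP//B3LYP-D3(BJ)/def2-SVP in the gas phase and the energies are given in electronic energy, unless something else is named; a barrier is counted from the reactant at its lowest located minimum. The calculation finds a barrier of 38.4 kcal/mol in electronic energy above the reactant at its lowest located minimum at ωB97M-V/def2-TZVP//B3LYP-D3(BJ)/def2-SVP in the gas phase. The blind forecast of 33.0 kcal/mol for the barrier in electronic energy above the reactant at its lowest located minimum at ωB97M-V/def2-TZVP//B3LYP-D3(BJ)/def2-SVP in the gas phase lies 5.4 kcal/mol under the calculated value.

That bare electronic figure is one of several numbers for the same saddle point. Zero-point motion comes in next, and the climb stands at a barrier of 36.8 kcal/mol in electronic energy with zero-point energy above the reactant at its lowest located minimum at ωB97M-V/def2-TZVP//B3LYP-D3(BJ)/def2-SVP in the gas phase. The enthalpy of activation is the difference in heat content between the saddle point and the reactant, with the thermal motion of both counted in. For that quantity the saddle point stands at a barrier of 36.8 kcal/mol in enthalpy above the reactant at its lowest located minimum at ωB97M-V/def2-TZVP//B3LYP-D3(BJ)/def2-SVP in the gas phase. Free energy comes next, and its harmonic form gives a barrier of 37.0 kcal/mol in free energy (harmonic, 1 atm) above the reactant at its lowest located minimum at ωB97M-V/def2-TZVP//B3LYP-D3(BJ)/def2-SVP in the gas phase. Treating the low modes after Grimme gives a barrier of 37.0 kcal/mol in free energy (low modes after Grimme, 1 atm) above the reactant at its lowest located minimum at ωB97M-V/def2-TZVP//B3LYP-D3(BJ)/def2-SVP in the gas phase. Changing the standard state, the harmonic treatment comes to a barrier of 37.0 kcal/mol in free energy (harmonic, 1 M) above the reactant at its lowest located minimum at ωB97M-V/def2-TZVP//B3LYP-D3(BJ)/def2-SVP in the gas phase. The Grimme treatment at that standard state comes to a barrier of 37.0 kcal/mol in free energy (low modes after Grimme, 1 M) above the reactant at its lowest located minimum at ωB97M-V/def2-TZVP//B3LYP-D3(BJ)/def2-SVP in the gas phase.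

Where does the count begin? The minimum at the reactant end of the path is a starting point of its own, and from there the calculation has a barrier of 38.4 kcal/mol in electronic energy above the minimum at the reactant end of the path at ωB97M-V/def2-TZVP//B3LYP-D3(BJ)/def2-SVP in the gas phase.

Where does the step lead? The path has a reaction energy in electronic energy between the minima at the two ends of the path at ωB97M-V/def2-TZVP//B3LYP-D3(BJ)/def2-SVP in the gas phase that comes to 1.2 kcal/mol. The path also has a reaction energy in electronic energy between the minima at the two ends of the path at B3LYP-D3(BJ)/def2-SVP in the gas phase that comes to -2.9 kcal/mol. The two sides have a reaction energy in electronic energy between the separate, relaxed molecules of the two sides at ωB97M-V/def2-TZVP//B3LYP-D3(BJ)/def2-SVP in the gas phase that comes to -2.2 kcal/mol. The blind forecast of 4.0 kcal/mol for the reaction energy in electronic energy between the separate, relaxed molecules of the two sides at ωB97M-V/def2-TZVP//B3LYP-D3(BJ)/def2-SVP in the gas phase lies 6.2 kcal/mol over the calculated value.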